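Student: How high is the barrier of this step, and how long are the two changing bonds at its transition state?

Tutor: Let us begin with what the forecaster could see, and what it could not. It saw the structures, the bonds that change, the level and the medium. It saw no number of the calculation. Here is the step as it saw it: `[CH:4]([CH2:6][O:2][C:3]1=[CH:9][C@H](c2ccc(cc2)F)N(N=O)[C@H](c2ccc(cc2)F)[C@H]1c1ccccc1)=[CH2:8]>>c1(ccc(cc1)[C@H]1[C@H:9]([CH2:8][CH:4]=[CH2:6])[C:3]([C@H](c2ccccc2)[C@H](N1N=O)c1ccc(cc1)F)=[O:2])F`.

This is the Claisen rearrangement of an allyl enol ether.

Read the drawing patiently. The six-membered ring bears a nitroso group on its nitrogen, two fluorophenyl groups and a phenyl group. In the reactant, O2 joins C3 to the methylene carbon C6, C3 is double-bonded to C9, and C4 is double-bonded to C8. Between the two structures C8-C9 forms and C6-O2 breaks. In the product, O2 is a ketone oxygen on C3, and C4 is double-bonded to C6.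

The forecaster reasoned from the unsubstituted parent of this step in the gas phase. It reasoned that the ring alkyl substituent on C3 should lower the barrier slightly by stabilising a polarised character. It expected the aryl group and the nitrosamine nitrogen next to C9 to make C9 a little less nucleophilic. The allyl unit should also have to approach C9 past the neighbouring fluorophenyl group. The forecaster judged that this cost would roughly cancel the electronic gain. It concluded that the barrier should come close to the parent's. For C6-O2 the forecaster expected a stretch slightly beyond the parent's, because the substituted enol ether should favour a more open transition state. It expected C8-C9 to form late, since the attacked ring carbon should be hard to reach.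

Now to the calculation.

Structures and energies stem from the neural network potential OrbMol v2.

Throughout, the measure is gas-phase electronic energy, from the reactant-side minimum.

For the height of this step the computation yields a 31.2 kcal/mol barrier. The blind forecast of 29.0 kcal/mol for the barrier was 2.2 kcal/mol too low. The barrier is that of one starting conformer.

The energy of the whole step appears as a -19.3 kcal/mol reaction energy, from one end of the path to the other.

For the bond that breaks, the optimised structures have C6-O2 measuring 1.43 Å at the start of the path and C6-O2 measuring 1.88 Å at the saddle point. The forecast of 1.95 Å for C6-O2 ended up 0.07 Å too long.

Let us also ask how the bonds around it look. Here the bond orders are Wiberg values, computed with GFN2-xTB. On that scale come a bond order of 0.45 for C6-O2 at the saddle point, a bond order of 1.39 for O2-C3 and a bond order of 1.44 for C3-C9. The allyl carbons contribute a bond order of 1.37 for C4-C6 and a bond order of 1.55 for C8-C4.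

That leaves the new carbon-carbon bond, whose reference is C8-C9 measuring 1.54 Å at the path's product end. Then come a bond order of 0.33 for C8-C9 at the transition state and C8-C9 measuring 2.23 Å at the saddle. The forecast of 2.35 Å for C8-C9 ended up 0.12 Å too long. The potential stands in for ωB97M-V in def2-TZVPD. A fit to DFT on related steps lowered the energy of the saddle point by three tenths of a kcal/mol.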